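`Cc1ccc([C@@H:6]2[CH:8]=[CH:7][CH:5]=[CH:3]2)cc1>>Cc1ccc([C:6]2=[CH:8][CH:7]=[CH:5][CH2:3]2)cc1`

Drawn here is a five-membered diene ring that carries a para-tolyl group and one hydrogen on its saturated carbon. Of the three places along the path, is the migrating hydrogen of that saturated ring carbon most positive at the transition state?

In the reactant `Cc1ccc([C@@H:6]2[CH:8]=[CH:7][CH:5]=[CH:3]2)cc1` the tolyl-bearing carbon is the only saturated ring atom. In the product `Cc1ccc([C:6]2=[CH:8][CH:7]=[CH:5][CH2:3]2)cc1` the hydrogen sits on the neighbouring ring carbon, and the tolyl group is attached to a double bond. One bond forms, H6-C3, and one bond breaks, H6-C6.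

Atom by atom, the IAO charge, at B3LYP-D3(BJ)/def2-SVP, in e at the reactant end of the path, then at the transition state, then at the product end: H6 0.15, 0.25, 0.15; C6 -0.11, -0.06, 0.00; C8 -0.15, -0.20, -0.16; C7 -0.15, -0.16, -0.15; C5 -0.15, -0.20, -0.15; C3 -0.14, -0.19, -0.25.

H6 is the hydrogen that leaves the tolyl-bearing ring carbon for the ring carbon next to it, and at the transition state H6 is more positive than at the reactant end of the path, by 0.10 e, and than at the product end, by 0.10 e.

Signs left aside, there is more charge on the named atoms at the transition state than at the reactant end of the path or at the product end.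

Bond by bond, the Wiberg order (IAO basis, at B3LYP-D3(BJ)/def2-SVP) at the reactant end of the path, the transition state, the product end: H6-C3 0.01, 0.41, 0.92; H6-C6 0.90, 0.46, 0.00; C6-C8 1.01, 1.30, 1.69; C7-C5 1.12, 1.42, 1.79; C8-C7 1.82, 1.49, 1.15; C5-C3 1.82, 1.40, 1.04.

The transition state has a single imaginary frequency of 1173i cm-1; of the stretching of the two forming and breaking bonds in that mode H6-C3 makes up the largest share, 58%.

For the passage of H6 from C6 to C3 the calculation gives a barrier of 24.0 kcal/mol in electronic energy above the reactant at its lowest located minimum at ωB97M-V/def2-TZVP//B3LYP-D3(BJ)/def2-SVP in the gas phase.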